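`O=[c:7]1o[cH:1][c:3](O)[nH:2]1`

How does this five-membered ring become a three-membered one, and how high is the climb?

Start with the groups as drawn, because they tell you where to look. The ring has five atoms: C7, the ring oxygen, C1, C3 and N2. C7 carries the carbonyl oxygen and is bonded to the ring oxygen and to N2. N2 bears a hydrogen and links C7 to C3. C3 carries the hydroxy group and is bonded to C1. C1 bears a hydrogen and closes the ring through the ring oxygen. Here is the reaction: `O=[c:7]1o[cH:1][c:3](O)[nH:2]1>>[H]/[N:2]=[C:3](\O)[CH:1]1O[C:7]1=O`.

Now read across the arrow. C7 has exchanged a neighbour: C7-C1 forms and N2-C7 breaks. N2-C3 rises to a double bond, and C3-C1 drops to a single bond. C7 keeps its carbonyl oxygen and stays on the ring oxygen, so C7, C1 and that oxygen now make a three-membered ring. N2 stands outside any ring, attached to C3 and still holding its hydrogen, and the hydroxy group stays on C3. The reacting atoms at the transition state form a ring of four atoms.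

What would one expect from the structures alone? The forecaster pictured the reactant as a conjugated ring in which the nitrogen lone pair would be delocalised into the carbonyl. It reasoned that the product would lose that conjugation and would carry a tight three-membered ring with the carbonyl carbon forced into a tiny angle. The forecaster concluded that the step should run strongly uphill, and that the transition state should lie close to the product. The forecaster argued that N2-C7 would have to break without much compensating bonding and that the closing ring would add to the cost. The forecaster judged the barrier from those two costs. The forecaster expected N2-C7 to loosen first and C7-C1 to form last, because that contact would need the largest geometric distortion. The forecaster expected a single passage with one transition state and no intermediate, since an open-chain zwitterion should have no independent stability.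

So there are three things to ask of the path: where its summit lies, how high that summit is, and how the two bonds at C7 behave on the way. Before we walk it, two conventions: energies are given in electronic energy at B3LYP-D3(BJ)/def2-SVP in the gas phase, unless something else is named, and a barrier is counted from the minimum at the reactant end of the path. In the same way, the charges are IAO charges and the bond orders are of Wiberg's kind, in the IAO basis.

The bonds to watch are C7-C1 and N2-C7. 1% into the stretch of the path in which the bonds change, the electronic energy at B3LYP-D3(BJ)/def2-SVP in the gas phase stands at 22.0 kcal/mol above the minimum at the reactant end of the path; C7-C1 is 2.16 Å long (bond order 0.01), N2-C7 is 1.45 Å long (0.98).

Where, then, is the summit? The transition state comes at 65% of the stretch of the path in which the bonds change. As for the position of the saddle point, the blind forecast that the transition state would be late does not hold: judged by how far the bond changes have come, the transition state is central.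

How high is it? The calculation finds a barrier in electronic energy above the minimum at the reactant end of the path at B3LYP-D3(BJ)/def2-SVP in the gas phase that comes to 70.7 kcal/mol. Beside it stands a barrier in electronic energy above the minimum at the reactant end of the path at ωB97M-V/def2-TZVP//B3LYP-D3(BJ)/def2-SVP in the gas phase that comes to 69.4 kcal/mol. On the height of the climb, the blind forecast of 65.0 kcal/mol for the barrier in electronic energy above the minimum at the reactant end of the path at B3LYP-D3(BJ)/def2-SVP in the gas phase came out 5.7 kcal/mol too low.

Do the two bonds at C7 change together or one after the other? Take the breaking bond: N2-C7 reaches half of its change at 54% of the stretch of the path in which the bonds change. The forming bond has its own mark: C7-C1 reaches half of its change at 68% of that stretch. The blind forecast that N2-C7 would change before C7-C1 along the path has the numbers leaning in its favour: they put N2-C7 ahead, though not by enough on every measure for a firm call. The shape of the path comes next: the forecast that the path would run in one stage holds: along the path the bonds change in one stage.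

Past the saddle point, the same two bonds deserve another look. 75% into the stretch of the path in which the bonds change, the electronic energy at B3LYP-D3(BJ)/def2-SVP in the gas phase stands at 67.8 kcal/mol above the minimum at the reactant end of the path; C7-C1 is 1.70 Å long (bond order 0.59), N2-C7 is 2.01 Å long (0.28). The point at 75% of that stretch is not the path's end: its energy stands 35.0 kcal/mol above the minimum at the product end of the path. The calculation puts on the step a reaction energy of 32.8 kcal/mol in electronic energy between the minima at the two ends of the path at B3LYP-D3(BJ)/def2-SVP in the gas phase.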